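`C[Si](C)(C)[C:8]1=[CH:2][C@@H:6](C)[O:3]1`

O3-C6 has to break in `C[Si](C)(C)[C:8]1=[CH:2][C@@H:6](C)[O:3]1>>C[Si](C)(C)[C:8](/[CH:2]=[CH:6]/C)=[O:3]`, and no bond between a new pair of atoms has to form. The other three changes are changes of order: O3-C8 rises to a double bond, C2-C6 rises to a double bond, and C8-C2 drops to a single bond. The step drawn here, read from left to right, is a four-electron ring opening of a 2H-oxete.

The left-hand structure is a four-membered ring of C8, C2, C6 and O3. C8 carries the trimethylsilyl group and is joined to C2 by the ring's double bond. C6 carries a methyl group and a hydrogen, and it is a stereocentre. On the right the ring is gone: C8 is a carbonyl carbon that still bears the trimethylsilyl group, O3 is its oxygen, and the chain runs on through C2 to C6 and the methyl group. The double bond C2-C6 is drawn trans. O3 is bonded to both C8 and C6 on the left and to C8 alone on the right, while C2 is bonded to C8 and C6 on both sides. The left side holds one double bond and the right side two. Of the four changes, O3-C6 is the one bond lost outright, and it is the bond to watch along the path.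

For the bonds, the bond orders are of Wiberg's kind, in the IAO basis. For the energies, the level is B3LYP-D3(BJ)/def2-SVP in the gas phase and the energies are given in electronic energy, unless something else is named; a barrier is counted from the minimum at the reactant end of the path.

How many stages lie between the ring and the open chain? The path has a single stage. Where on that path does the transition state lie? The transition state lies at 52% of the stretch of the path in which the bonds change, and judged by how far the bond changes have come, the transition state is central.

At the top of the path the atoms to watch are O3 and C6. How long is the bond between them there, and what energy stands at that point? 52% into the stretch of the path in which the bonds change, the electronic energy at B3LYP-D3(BJ)/def2-SVP in the gas phase stands at 24.7 kcal/mol above the minimum at the reactant end of the path; O3-C6 is 1.97 Å long (bond order 0.53). The climb from the ring comes out as a 24.7 kcal/mol barrier in electronic energy above the minimum at the reactant end of the path at B3LYP-D3(BJ)/def2-SVP in the gas phase. Beside it stands a 27.9 kcal/mol barrier in electronic energy above the minimum at the reactant end of the path at ωB97M-V/def2-TZVP//B3LYP-D3(BJ)/def2-SVP in the gas phase.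

Where along the stretch does O3-C6 pass the midway mark of its change? O3-C6 is half changed at 55% of the stretch of the path in which the bonds change.

What remains of O3-C6 near the close of the stretch? 93% into the stretch of the path in which the bonds change, the electronic energy at B3LYP-D3(BJ)/def2-SVP in the gas phase stands at 12.9 kcal/mol above the minimum at the reactant end of the path; O3-C6 is 2.25 Å long (bond order 0.15). The point at 93% of that stretch is not the path's end: its energy stands 35.7 kcal/mol above the minimum at the product end of the path. The step as drawn carries a -22.8 kcal/mol reaction energy in electronic energy between the minima at the two ends of the path at B3LYP-D3(BJ)/def2-SVP in the gas phase.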